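Question: for the step `CC[c:7]1nc[cH:1][n:3][n:9]1.c1coc(C[C:8]#[CH:6])n1>>CC[c:7]1nc[cH:1][c:8](Cc2ncco2)[cH:6]1.[N:3]#[N:9]`, in which partner A is `CC[c:7]1nc[cH:1][n:3][n:9]1`, which bears C1, N3, C7 and N9, and partner B is `[CH:6]#[C:8]Cc1ncco1`, which bears C6 and C8, which bonds change, how far has each come at the transition state, and how high is the barrier?

Answer: among the frontier orbitals, partner A has the HOMO of partner A at -6.4 eV at B3LYP-D3(BJ)/def2-SVP and the LUMO of partner A at -2.1 eV at B3LYP-D3(BJ)/def2-SVP. Partner B has the HOMO of partner B at -6.9 eV at B3LYP-D3(BJ)/def2-SVP and the LUMO of partner B at -0.3 eV at B3LYP-D3(BJ)/def2-SVP. Which pairing of an occupied orbital with an empty one has the narrower gap? The gap from the HOMO of partner A to the LUMO of partner B at B3LYP-D3(BJ)/def2-SVP, 6.1 eV, is larger than the gap from the HOMO of partner B to the LUMO of partner A at B3LYP-D3(BJ)/def2-SVP, 4.8 eV.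

As drawn, from left to right, this step is a Diels-Alder reaction of a triazine or pyridazine with an alkyne in which dinitrogen leaves in the same kinetic step. From the saddle point the path followed at this level leads down to the aromatic ring and dinitrogen; at the bicyclic adduct's geometry, far below the saddle point, it crosses a nearly flat shelf, falling only a little, without stopping at a minimum: on this path cycloaddition and loss of dinitrogen are one step.

Now the drawn structures. Partner A is a six-membered ring holding three nitrogen atoms and three carbon atoms. C7 carries the ethyl group, C1 carries a hydrogen, and N3 and N9 are neighbours between them. Partner B ends in C6, which carries a hydrogen, while C8 carries the methylene link to a five-membered ring with one oxygen and one nitrogen. C7-C6 and C1-C8 form. C7-N9 and N3-C1 break, and this frees N3 and N9 as dinitrogen. The drawn product ring has six members and one nitrogen atom. Three questions are open. Do the two new bonds grow in step, given that the two alkyne ends differ? How far have the two ring bonds to nitrogen gone at the saddle point? What does it cost to bend each partner into shape?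

The saddle point has C7-C6 at 2.14 Å and C1-C8 at 2.20 Å and C7-N9 at 1.39 Å and N3-C1 at 1.38 Å at the transition state. The two ring bonds start from C7-N9 at 1.34 Å at the reactant end of the path and N3-C1 at 1.33 Å. The two new bonds finish at C7-C6 at 1.40 Å at the product end of the path and C1-C8 at 1.40 Å.

By bond order is meant the Wiberg bond order in the IAO basis, by charge the IAO charge, at B3LYP-D3(BJ)/def2-SVP. How far has each bond come? C7-C6 has made 26% of its change in bond order at the transition state, and C1-C8 has made 23% of its change in bond order. For the ring bonds, C7-N9 has made 17% of its change in bond order, and N3-C1 has made 16% of its change in bond order. Along the path C7-C6 and C1-C8 change together, and at the transition state, C7-C6 and C1-C8 are about equally far along. Turning to the ring bonds and the new ones, along the path C7-N9 lags behind C7-C6, and along the path N3-C1 lags behind C7-C6. On average the four forming and breaking bonds stand at 20% of their change in bond order at the transition state, and the transition state is early. The path runs in two stages through a single transition state, with no minimum between them.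

Energies come next, and unless something else is named, barriers are counted from the separated molecules and given in electronic energy, in the gas phase, at ωB97M-V/def2-TZVP//B3LYP-D3(BJ)/def2-SVP. For the cost of bending, the electronic distortion energy of partner B at B3LYP-D3(BJ)/def2-SVP in the gas phase, 13.6 kcal/mol, is smaller than that of partner A, 21.4 kcal/mol. Set against that cost stands an electronic interaction energy of -17.8 kcal/mol between the two distorted partners at the transition state at B3LYP-D3(BJ)/def2-SVP in the gas phase. How high is the barrier? The calculation gives a 21.3 kcal/mol barrier at ωB97M-V/def2-TZVP//B3LYP-D3(BJ)/def2-SVP in the gas phase, in electronic energy, above the separated molecules. Where does the step end? It ends with a reaction energy of -101.4 kcal/mol at ωB97M-V/def2-TZVP//B3LYP-D3(BJ)/def2-SVP in the gas phase, in electronic energy, between the separate, relaxed molecules of the two sides.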